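The forecaster saw the structures `COC(=O)CN1C(=O)[CH:3]=[CH:7]C1=O.C[C:4](=[O:10])[O:6][OH:9]>>COC(=O)CN1C(=O)[C@H:3]2[C@@H:7](C1=O)[O:9]2.C[C:4]([OH:10])=[O:6]` and reasoned at once that the end oxygen O9 should pass to both carbons of the double bond in one motion.

The step drawn here, read from left to right, is an epoxidation of an alkene by a peracid (the Prilezhaev reaction). Partner A is `COC(=O)CN1C(=O)[CH:3]=[CH:7]C1=O`, which bears C3 and C7, and partner B is `C[C:4](=[O:10])[O:6][OH:9]`, which bears H9, C4, O6, O9 and O10.

Start with what the drawing shows. In partner A the double bond C3-C7 lies in a five-membered ring, and each of its two carbons is bonded to a ring carbonyl group. An ester side chain stands on the ring nitrogen. In partner B, O9 carries H9 and is bonded to O6, and O6 is bonded to C4, which also bears the double-bonded O10. Read across the arrow, C3-O9 and C7-O9 form and close a three-membered ring. O9-O6 breaks, O9-H9 breaks and H9-O10 forms.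

The forecaster reasoned that the two carbonyl groups beside the double bond would pull electron density out of it. It thought the double bond would still have to act as the nucleophile toward O9. The forecaster concluded that this alkene should react more reluctantly than a plain alkene. It expected a barrier above that of a simple alkene. The forecaster reasoned that a symmetric alkene should let O9 approach C3 and C7 about equally. It expected the forming carbon-oxygen bonds to be fairly advanced at the saddle point. The forecaster expected O9-O6 to be substantially stretched and not yet cleaved. It concluded that the saddle point would be central.

Now to the optimised saddle point, and to the geometry before anything else. At the ring carbons the structure has C7-O9 measuring 1.99 Å at the transition state. The forecast of 2.00 Å for C7-O9 turned out 0.01 Å too long, which counts as a hit. Looking at both carbons, C3-O9 at the transition state, 1.99 Å, and C7-O9, 1.99 Å, are about the same.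

The oxygen-oxygen link is the bond that has to go. It starts from O9-O6 measuring 1.43 Å at the reactant end of the path and reaches O9-O6 measuring 1.88 Å at the transition state. The forecast of 1.88 Å for O9-O6 turned out exactly right, which counts as a hit. At the moving hydrogen, H9-O10 at the transition state, 1.48 Å, is longer than O9-H9, 1.05 Å.

Lengths alone leave the bonds on different scales, and a common one comes in now: bond orders are Wiberg bond orders in the IAO basis and charges are IAO charges, at B3LYP-D3(BJ)/def2-SVP. On that scale the saddle point shows C3-O9 with a bond order of 0.37 at the transition state, O9-O6 with a bond order of 0.48 and O9-H9 with a bond order of 0.63. For the two ring bonds, the bond order of C3-O9 at the transition state, 0.37, and that of C7-O9, 0.37, are about the same. Set against the product, C3-O9 has covered 40% of the way to its product bond order at the transition state. The link being cut stands like this: O9-O6 has covered 51% of the way to its product bond order. The hydrogen's two bonds come next, and O9-H9 has covered 21% of the way to its product bond order, while H9-O10 has covered 24% of the way to its product bond order. The several forming and breaking bonds have made 35% of their change in bond order on average. As for the look of the saddle point as a whole, the blind forecast that the transition state would be central does not hold: this is an early transition state. Along the path the bonds change in one stage.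

Charge moves between the two molecules on the way: partner A has given up 0.27 e of charge at the transition state. At O6 the path runs from a charge of -0.15 e on O6 at the reactant end of the path to a charge of -0.35 e on O6 at the transition state.

That leaves the energy. Unless something else is named, barriers are counted from the separated molecules and given in electronic energy, in the gas phase, at ωB97M-V/def2-TZVP//B3LYP-D3(BJ)/def2-SVP. The step as a whole comes with a reaction energy of -43.6 kcal/mol in electronic energy between the separate, relaxed molecules of the two sides at ωB97M-V/def2-TZVP//B3LYP-D3(BJ)/def2-SVP in the gas phase. For the climb to the saddle point, one set of structures, the saddle point and the minima on both sides as optimised at B3LYP-D3(BJ)/def2-SVP, gives a barrier in electronic energy above the separated molecules in the gas phase of 16.5 kcal/mol at B3LYP-D3(BJ)/def2-SVP, 32.1 kcal/mol at M06-2X/6-31G(d), 20.0 kcal/mol at PBE0-D3(BJ)/def2-SVP, 27.7 kcal/mol at ωB97X-D/6-311+G(d,p) and 29.9 kcal/mol at ωB97M-V/def2-TZVP. The blind forecast of 24.0 kcal/mol for the barrier in electronic energy above the separated molecules at ωB97M-V/def2-TZVP//B3LYP-D3(BJ)/def2-SVP in the gas phase turned out 5.9 kcal/mol too low.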